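`Cc1cccc[n:5]1.CCC[CH2:4][Cl:7]`

In the structures as drawn, a methyl group sits on the ring carbon next to the nitrogen N5 of `Cc1cccc[n:5]1`, and N5 itself carries no other substituent. In `CCC[CH2:4][Cl:7]` the chlorine Cl7 sits on C4, the end carbon of a chain of four carbons. The step is written `Cc1cccc[n:5]1.CCC[CH2:4][Cl:7]>>CCC[CH2:4][n+:5]1ccccc1C.[Cl-:7]`. In it, N5-C4 forms and C4-Cl7 breaks. The right-hand side holds a ring cation with the butyl group on N5, beside a chloride anion.

The step drawn here, read from left to right, is a Menshutkin-type alkylation of an azine at nitrogen by an alkyl halide.

From these structures the forecaster reasoned that N5 would attack C4 from the back side as C4-Cl7 lengthened. It reasoned that a substitution of this kind would pass one transition state in a single smooth stage, with no intermediate on the way. The forecaster argued that two neutral partners would have to separate charge on the way to the saddle. It thought that chloride would be a fairly poor leaving group. The surrounding medium was thought to ease the growing dipole, but the forecaster judged that the separation would still be costly. The forecaster expected the methyl group beside N5 to push the barrier slightly upward, and its weak electron donation should make N5 a little more nucleophilic. The forecaster reasoned that an ion pair would lie above the neutral complex in electronic energy, so the transition state should lie on the product side. It expected C4-Cl7 to stretch considerably by the saddle while N5-C4 stayed long, and it concluded that C4-Cl7 would change before N5-C4. The forecaster concluded that the transition state would be late.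

The path can now be followed through the two bonds at C4. Unless something else is named, an energy here is an electronic energy at B3LYP-D3(BJ)/ma-def2-SVP (with p functions on hydrogen) in a conductor-like polarizable continuum model of acetonitrile, and a barrier is counted from the complex of the two partners; the geometries were optimised in that medium too. By bond order is meant the Wiberg bond order in the IAO basis, by charge the IAO charge. Take those two bonds, N5-C4 and C4-Cl7: 26% into the stretch of the path in which the bonds change, the electronic energy at B3LYP-D3(BJ)/ma-def2-SVP (with p functions on hydrogen) in a conductor-like polarizable continuum model of acetonitrile stands at 14.9 kcal/mol above the complex of the two partners; N5-C4 is 2.40 Å long (bond order 0.15), C4-Cl7 is 2.19 Å long (0.65).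

Where does the transition state lie? The transition state comes at 40% of the stretch of the path in which the bonds change. As to its position, the blind forecast that the transition state would be late does not hold: judged by how far the bond changes have come, the transition state is early.

How high does the saddle stand? The calculation gives a barrier of 23.2 kcal/mol in electronic energy above the complex of the two partners at ωB97M-V/def2-TZVP//B3LYP-D3(BJ)/ma-def2-SVP (with p functions on hydrogen) in a conductor-like polarizable continuum model of acetonitrile. Beside it stands a barrier of 16.7 kcal/mol in electronic energy above the complex of the two partners at B3LYP-D3(BJ)/ma-def2-SVP (with p functions on hydrogen) in a conductor-like polarizable continuum model of acetonitrile. The blind forecast of 24.0 kcal/mol for the barrier in electronic energy above the complex of the two partners at B3LYP-D3(BJ)/ma-def2-SVP (with p functions on hydrogen) in a conductor-like polarizable continuum model of acetonitrile was 7.3 kcal/mol too high.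

On the sequence of the two bonds at C4, the blind forecast that C4-Cl7 would change before N5-C4 along the path has the numbers leaning in its favour: the bond orders put C4-Cl7 ahead, though the lead is not wide enough on every measure for a firm call. The forecast that the path would run in one stage holds: the path runs in one stage.

Turning again to N5-C4 and C4-Cl7, 96% into the stretch of the path in which the bonds change, the electronic energy at B3LYP-D3(BJ)/ma-def2-SVP (with p functions on hydrogen) in a conductor-like polarizable continuum model of acetonitrile stands at 7.0 kcal/mol below the complex of the two partners; N5-C4 is 1.66 Å long (bond order 0.84), C4-Cl7 is 2.91 Å long (0.04).

The point at 96% of that stretch is not the path's end: its energy stands 15.6 kcal/mol above the minimum at the product end of the path. The calculation finds a -22.6 kcal/mol reaction energy in electronic energy between the minima at the two ends of the path at B3LYP-D3(BJ)/ma-def2-SVP (with p functions on hydrogen) in a conductor-like polarizable continuum model of acetonitrile. The forecast that the ion pair would lie above the neutral complex does not hold at this level. On the same geometries the more reliable ωB97M-V/def2-TZVP gives this step a reaction energy of -15.1 kcal/mol.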